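`CO[CH2:4][CH2:1][S@:2](C)=[O:7]`

Read from the left, a methoxy group sits on C4 and a sulfoxide sulfur, S2, sits on the neighbouring carbon C1: `CO[CH2:4][CH2:1][S@:2](C)=[O:7]>>CO[CH:4]=[CH2:1].C[S:2][OH:7]`. As drawn, from left to right, this step is a sulfoxide syn elimination. The starting material is `CO[CH2:4][CH2:1][S@:2](C)=[O:7]`. C1 and C4 are both methylene carbons, and H4 is one of the two hydrogens on C4. S2 carries a methyl group and the oxygen O7, and it is drawn as a stereocentre. The right-hand side has two molecules and no stereocentre. One is `[CH2:1]=[CH:4]OC`, methyl vinyl ether, with C4 and C1 as its alkene carbons. The other is `C[S:2][OH:7]`, methanesulfenic acid, with the former H4 on O7. The new bond is H4-O7. C4-H4 and C1-S2 are gone. C4-C1 rises to a double bond. The sulfur-oxygen bond is drawn double on the left and single on the right. A single level serves throughout, B3LYP-D3(BJ)/def2-SVP in the gas phase, for geometries and harmonic frequencies too; in this class one molecule becomes two; for both reaction energies the reactant side's energy is taken off the product side's: a difference between the separate, relaxed molecules of the two sides; each species counts as an ideal gas at 1 atm, 298.15 K. The electronic reaction energy of this step, 6.1 kcal/mol, becomes -7.9 kcal/mol in free energy: the correction amounts to -14.0 kcal/mol. The entropy term alone comes to -12.1 kcal/mol: two molecules move and turn freely where one did, and what was vibration is now free motion; zero-point energy and thermal enthalpy make up the other -1.9 kcal/mol of the correction. Class aside, over 8,144 computed steps in which one molecule becomes two, none larger than 24 non-hydrogen atoms, the median of the corrections is -15.1 kcal/mol and four in five fall between -17.1 kcal/mol and -13.3 kcal/mol; for a step whose class is not counted, that gives: electronic reaction energy less 15.1 kcal/mol, margin 2.0 kcal/mol. That margin comes from the steps counted, most of which lose a small molecule, and does not hold for every class: many steps that split a molecule take off about 18 kcal/mol. In this one class 93 steps are counted: median correction -15.5 kcal/mol, four fifths of them between -17.1 kcal/mol and -14.4 kcal/mol; this step lies over that range. For a further step of the class: take 15.5 kcal/mol off its electronic reaction energy to obtain the one in free energy; margin 1.6 kcal/mol, that range's farthest reach from its median; the margins told here describe the correction's spread, not the reaction energy's accuracy. The coarser rule, worked on this step, gives -9.0 kcal/mol where the calculation has -7.9 kcal/mol: 1.1 kcal/mol apart, inside the coarser rule's margin of 2.0 kcal/mol. Worked with the class's median, 6.1 kcal/mol less 15.5 kcal/mol comes to -9.4 kcal/mol, 1.5 kcal/mol from the computed -7.9 kcal/mol, inside the class's margin of 1.6 kcal/mol; here the coarser rule comes nearer; since the class's margin is the longer side of the class's range, a step beyond the end nearer the median can still lie inside that margin. Oxidised sulfur needs a larger basis than def2-SVP. For steps of this kind the more reliable ωB97M-V/def2-TZVP puts the electronic reaction energy about 6 kcal/mol higher than B3LYP-D3(BJ)/def2-SVP does, which would make it about +12 kcal/mol for this step.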